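`[O+](/[NH-:2])=[CH:8]/[O:6][CH3:3]`

What has to change here, bond by bond? C3-N2 forms and C3-O6 breaks, and that is the whole of the traffic in atoms: the methyl carbon C3 leaves the oxygen O6 and ends on the nitrogen N2. In the reactant `[O+](/[NH-:2])=[CH:8]/[O:6][CH3:3]` the nitrogen N2 carries a formal negative charge and sits on an oxygen with a formal positive charge, which is doubly bonded to C8. C8 in turn holds O6, and O6 holds the methyl group. In the product `O([NH:2][CH3:3])[CH:8]=[O:6]` no formal charges remain. N2 now bears the methyl group, the bond from C8 to the oxygen next to N2 is drawn single, and C8-O6 rises to a double bond.

A sceptic can read all of that from the drawings and still know nothing about the cost. How high is the saddle point for this methyl shift above the reactant? And what does that number depend on: if the structures are kept and only the level of the energy is changed, what does each level say?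

Before any energy, the convention must be fixed: what follows is electronic energy at B3LYP-D3(BJ)/def2-SVP in the gas phase wherever nothing else is named, with each barrier counted from the minimum at the reactant end of the path. The saddle point and the minima on both sides were optimised at that level, and the other levels are single points on those structures.

For the geometry's own level the calculation gives a barrier in electronic energy above the minimum at the reactant end of the path at B3LYP-D3(BJ)/def2-SVP in the gas phase that comes to 25.0 kcal/mol. What of the two other levels? The first of them yields a barrier in electronic energy above the minimum at the reactant end of the path at M06-2X/def2-TZVP//B3LYP-D3(BJ)/def2-SVP in the gas phase that comes to 28.0 kcal/mol. The second yields a barrier in electronic energy above the minimum at the reactant end of the path at ωB97M-V/def2-TZVP//B3LYP-D3(BJ)/def2-SVP in the gas phase that comes to 24.9 kcal/mol.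

Where does the step end in energy? At the geometry's own level the computed answer is a reaction energy in electronic energy between the minima at the two ends of the path at B3LYP-D3(BJ)/def2-SVP in the gas phase that comes to -60.7 kcal/mol. Next stands a reaction energy in electronic energy between the minima at the two ends of the path at M06-2X/def2-TZVP//B3LYP-D3(BJ)/def2-SVP in the gas phase that comes to -63.2 kcal/mol. The third value is a reaction energy in electronic energy between the minima at the two ends of the path at ωB97M-V/def2-TZVP//B3LYP-D3(BJ)/def2-SVP in the gas phase that comes to -64.5 kcal/mol.

What remains to be asked is the size of each shift in the barrier against the geometry's own level. For the first of the two, going from B3LYP-D3(BJ)/def2-SVP to M06-2X/def2-TZVP//B3LYP-D3(BJ)/def2-SVP, in electronic energy in the gas phase, raises the barrier, counted from the minimum at the reactant end of the path, by 3.0 kcal/mol. For the second, going from B3LYP-D3(BJ)/def2-SVP to ωB97M-V/def2-TZVP//B3LYP-D3(BJ)/def2-SVP, in electronic energy in the gas phase, moves the barrier, counted from the minimum at the reactant end of the path, by 0.1 kcal/mol, which counts as about the same.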